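`Br[C:1]#[N+:2][O-:4].c1coc([C:6]2=[CH:7]CCCC2)n1`

The nitrile oxide carries a bromine atom on C1, and C1 is triply bonded to N2. N2 bears the formal positive charge; O4, bonded to N2, bears the formal negative one. The alkene sits in a six-membered carbon ring, whose double bond is C6-C7. C6 carries a second ring of five atoms, with one oxygen and one nitrogen, joined through the carbon that stands between those two. C7 carries one hydrogen. Four methylene groups complete the six-membered ring.

The reaction as drawn is `Br[C:1]#[N+:2][O-:4].c1coc([C:6]2=[CH:7]CCCC2)n1>>Br[C:1]1=[N:2][O:4][C@H:7]2CCCC[C@@:6]12c1ncco1`.

As drawn, from left to right, this step is a 1,3-dipolar cycloaddition of a nitrile oxide to an alkene.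

Two bonds form, C1-C6 and O4-C7. Each end of the chain C1, N2, O4 meets one alkene carbon: C1 meets C6, the carbon with the heterocycle, and O4 meets C7, the carbon with the hydrogen. A new ring of five atoms closes, made of C1, N2, O4, C7 and C6, and it shares C6 and C7 with the six-membered ring. C6-C7 drops to a single bond. C1-N2 is drawn triple on the left and double on the right, and C1 keeps its bromine. Both C6 and C7 are drawn as stereocentres on the right.

The setting, unless another is named: electronic energy, B3LYP-D3(BJ)/def2-SVP, the gas phase, with a barrier measured from the complex of the two partners. The bond orders are of Wiberg's kind, in the IAO basis.

The two atom pairs to look at on the path are C1 with C6 and O4 with C7. Once 25% of the stretch of the path in which the bonds change lies behind, the electronic energy at B3LYP-D3(BJ)/def2-SVP in the gas phase has come to 11.6 kcal/mol above the complex of the two partners; C1-C6 measures 2.35 Å (bond order 0.19), O4-C7 measures 2.37 Å (0.18).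

How high is the barrier of this step? The calculation finds a barrier that comes to 11.7 kcal/mol in electronic energy above the complex of the two partners at B3LYP-D3(BJ)/def2-SVP in the gas phase. Beside it stands a barrier that comes to 14.6 kcal/mol in electronic energy above the complex of the two partners at ωB97M-V/def2-TZVP//B3LYP-D3(BJ)/def2-SVP in the gas phase.

Where does the transition state lie? The transition state lies at 29% of the stretch of the path in which the bonds change.

How far have the bond changes come at that saddle point? Judged by how far the bond changes have come at the transition state, 24% on average (under 40% early, over 60% late), the transition state is early; the per cent of the stretch says where it lies on the way, which is another measure. The path has a single stage.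

What do C1-C6 and O4-C7 measure past the saddle point? Once 48% of the stretch of the path in which the bonds change lies behind, the electronic energy at B3LYP-D3(BJ)/def2-SVP in the gas phase has come to 7.6 kcal/mol above the complex of the two partners; C1-C6 measures 2.07 Å (bond order 0.48), O4-C7 measures 2.14 Å (0.42). From the point at 48% of that stretch the energy has 48.7 kcal/mol yet to fall to the minimum at the product end of the path. For the step as drawn, the computed result is a reaction energy that comes to -41.1 kcal/mol in electronic energy between the minima at the two ends of the path at B3LYP-D3(BJ)/def2-SVP in the gas phase. On the same geometries the more reliable ωB97M-V/def2-TZVP gives this step a reaction energy of -51.9 kcal/mol.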